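Let us begin with what the forecaster could see and what it could not. It had the drawn structures, the list of bonds that change and the question put to it; it had no number from the calculation at all. So we put on the board exactly what it had in front of it: `O=[C:5]([CH:2]=[N+:4]=[N-:1])[CH2:9]CC(F)(F)F>>[N:1]#[N:4].O=[C:5]=[CH:2][CH2:9]CC(F)(F)F`.

As drawn, from left to right, this step is a Wolff rearrangement.

Let us read the drawing together. On the left, C2 carries the nitrogen pair N4 and N1 and is bonded to the carbonyl carbon C5. C5 in turn holds C9, the methylene end of a chain that finishes in the trifluoromethyl group. On the right, N4 and N1 have gone off as dinitrogen, C5 is the central carbon of a ketene, and the chain hangs from C2 through C9. So two bonds break, C2-N4 and C9-C5, a new bond C9-C2 forms, C5-C2 rises to a double bond, and N4-N1 rises to a triple bond.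

What can one reason from this alone? The forecaster reasoned that the conjugation of the diazo group with the carbonyl would have to be sacrificed as C2-N4 stretched. The forecaster judged that this sacrifice would be what costs the energy. It thought that C9, a primary alkyl carbon, would be a modest migrator. The forecaster argued that the trifluoromethyl group would make C9 somewhat less willing to move and would nudge the barrier upward. It reasoned that the driving force of forming dinitrogen and the ketene would offset part of this cost.

For the geometry of the saddle point, the forecaster reasoned that dinitrogen would be an excellent leaving group. It expected the C2-N4 cleavage to run ahead of the migration. A long C2-N4 distance should appear, with the nitrogen largely detached. The C9-C5 bond should be only moderately stretched, with the alkyl group just beginning to bridge C5 and C2. The forecaster concluded that a late nitrogen loss and an early migration would mix into a transition state central along the whole coordinate.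

Now we open the calculation and take the bonds one at a time. Which one do we look at to start with? We take the bond that carries the nitrogen, and for it the optimised structures have C2-N4 at 1.31 Å at the reactant end of the path and C2-N4 at 2.21 Å at the transition state. The forecast of 2.05 Å for C2-N4 is 0.16 Å shorter than the calculated value.

Over on the migrating side, the calculation has C9-C5 at 1.52 Å at the reactant end of the path and C9-C5 at 1.60 Å at the transition state. The forecast of 1.78 Å for C9-C5 is 0.18 Å longer than the calculated value.

The new bond to the chain appears with C9-C2 at 2.21 Å and C9-C2 at 1.51 Å at the product end of the path.

Distances are one measure, and we want a second one on the board. By bond order is meant the Wiberg bond order in the IAO basis, by charge the IAO charge, at B3LYP-D3(BJ)/def2-SVP. The nitrogen side has a bond order of 0.21 for C2-N4 at the transition state, the migrating carbon keeps a bond order of 0.79 for C9-C5, and its new partner shows a bond order of 0.19 for C9-C2. Along the backbone and in the nitrogen pair we write down a bond order of 1.37 for C5-C2 and a bond order of 2.96 for N4-N1.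

Now we turn those orders into progress along each bond. C2-N4 has made 85% of its change in bond order, and C9-C5 has made 19% of its change in bond order. C9-C2 has made 18% of its change in bond order. On average the three forming and breaking bonds stand at 41% of their change in bond order. The blind forecast that the transition state would be central holds: the transition state is central. The path runs in one stage. Regarding the sequence, along the path C2-N4 changes before C9-C5, and along the path C2-N4 changes before C9-C2.

The departing end also has its charges, and we set them side by side, with N4 with a charge of 0.26 e at the reactant end of the path and N4 with a charge of 0.05 e at the transition state.

That leaves the energy, the item we have kept for the end of the board. What follows is electronic energy at ωB97M-V/def2-TZVP on geometries from B3LYP-D3(BJ)/def2-SVP in the gas phase wherever nothing else is named, with each barrier counted from the minimum at the reactant end of the path. For the step as a whole, the computed result is a -32.1 kcal/mol reaction energy in electronic energy between the minima at the two ends of the path at ωB97M-V/def2-TZVP//B3LYP-D3(BJ)/def2-SVP in the gas phase. For the climb itself, the calculation gives a barrier of 34.8 kcal/mol in electronic energy above the minimum at the reactant end of the path at ωB97M-V/def2-TZVP//B3LYP-D3(BJ)/def2-SVP in the gas phase. The blind forecast of 27.0 kcal/mol for the barrier in electronic energy above the minimum at the reactant end of the path at ωB97M-V/def2-TZVP//B3LYP-D3(BJ)/def2-SVP in the gas phase lies 7.8 kcal/mol under the calculated value.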